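Here is molecule A, `c12c(cccc2)ccc(c1)C(Nc1c2c([CH2:5][N:4]([CH2:2]2)[C:1](=[O:3])C)[nH]n1)=O`. Start at the naphthalene end and walk inward: a ring carbon carries an amide carbonyl, its nitrogen sits on a pyrazole ring, and that pyrazole shares an edge with a five-membered ring. In that ring stands N4, flanked by the methylene carbons C2 and C5, and on N4 sits C1, which bears O3 and a methyl group. Now take molecule B, `COc1cc(-c2cc3c(O[C@H]4C[CH2:9][N:7]([C:6]([CH:11](C)C)=[O:10])[CH2:8]4)ncnc3s2)cnc1OC`. From the dimethoxypyridine end you pass a thiophene fused to a pyrimidine, then an ether oxygen, and you reach a five-membered ring whose N7 is flanked by the methylene carbons C8 and C9. On N7 sits C6, which bears O10 and C11, a carbon holding two methyl groups. In each the step is a rotation about the bond from carbon to nitrogen in a tertiary amide. Alike in both: the nitrogen is a ring member between two methylene carbons, with the carbonyl group outside the ring. Different: C1 carries a methyl group, while C6 carries the branched C11; the first ring is fused to the pyrazole, while the second holds the ether oxygen on the ring carbon beside C8. The neural network potential OrbMol v2 supplied both geometries and energies. What guards the oxygen in the first drawing? The side of O3 of molecule A is held by C5 before the turn and by C2 after the turn. What does the axis do? C1-N4 of molecule A moves from 1.36 Å through 1.44 Å in the transition state to 1.36 Å. Gas-phase electronic energy is meant, counted from the first minimum. The climb gives a barrier of 19.8 kcal/mol for molecule A. One starting conformer of each molecule was followed. The second minimum of molecule A sits 2.4 kcal/mol above the first. The potential approximates ωB97M-V with def2-TZVPD. And what guards the oxygen in the second drawing? The side of O10 of molecule B is held by C8 before the turn and by C9 after the turn. C6-N7 of molecule B reads 1.45 Å at the saddle point, against 1.36 Å before the turn and 1.36 Å after the turn. A turn about C6-C11 of molecule B comes with the motion. At the top you find a 14.6 kcal/mol barrier for molecule B. The end of molecule B lies at 0.6 kcal/mol against the start, which counts as level. A single saddle point was computed per molecule, and more may exist. Set the two climbs side by side, and what do you get? From molecule B to molecule A the barrier goes up by 5.2 kcal/mol. Look back at the drawings: the group on the carbonyl carbon and the ring around the nitrogen both change. These are different molecules, so a gap in barrier need not come from the axis alone.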